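Two bonds have to be made in `C[C:5]#[N+:7][S-:9].N#CC[N:8]=[CH2:2]>>C[C:5]1=[N:7][S:9][N:8](CC#N)[CH2:2]1`: C5-C2 and S9-N8. C2-N8 drops to a single bond, and C5-N7, drawn triple on the left, is drawn double on the right. No atom loses a neighbour on the drawing. The methyl group stays on C5 and the cyanomethyl group stays on N8. The product, `CC1=NSN(CC#N)C1`, is a five-membered ring.

The step drawn here, read from left to right, is a 1,3-dipolar cycloaddition of a nitrile sulfide to an imine. This way round is computed here as a rival to the other one; whether partners of these two kinds take it in an experiment is not said here.

Anyone planning around this step has three plain questions. How high is the barrier? Where does the count begin, with the two molecules apart or with the two already paired up in a complex? And how far does the figure move when the same structures are handed to another method?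

What follows is electronic energy at ωB97M-V/def2-TZVP on geometries from B3LYP-D3(BJ)/def2-SVP in the gas phase wherever nothing else is named, with each barrier counted from the separated molecules. The calculation puts the step at a barrier of 13.3 kcal/mol in electronic energy above the separated molecules at ωB97M-V/def2-TZVP//B3LYP-D3(BJ)/def2-SVP in the gas phase.

The two partners also form a complex, and that minimum is a second place to start the count. The same saddle point then carries a barrier of 21.8 kcal/mol in electronic energy above the complex of the two partners at ωB97M-V/def2-TZVP//B3LYP-D3(BJ)/def2-SVP in the gas phase. The gap between the two starting points has a figure of its own. Counted from the complex of the two partners the barrier in electronic energy at B3LYP-D3(BJ)/def2-SVP in the gas phase is 10.0 kcal/mol higher than counted from the separated molecules. Keep basis-set superposition in mind: with a double-zeta basis, partners that sit close use each other's basis functions, so the complex and the saddle point both come out a few kcal/mol too low relative to the separated molecules.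

Now for the method. The structures stay put, and only the recipe for the energy is swapped. Keeping the structures of the saddle point and of the minima on both sides as B3LYP-D3(BJ)/def2-SVP gave them, the barrier in electronic energy above the separated molecules in the gas phase is 7.3 kcal/mol at B3LYP-D3(BJ)/def2-SVP, 16.5 kcal/mol at B3LYP/6-31G(d), 12.0 kcal/mol at ωB97X-D/def2-SVP, 15.0 kcal/mol at ωB97X-D/def2-TZVP and 13.3 kcal/mol at ωB97M-V/def2-TZVP. Each swap can also be read as a move away from the method that built the geometries, one at a time. In electronic energy in the gas phase, the change from B3LYP-D3(BJ)/def2-SVP to B3LYP/6-31G(d)//B3LYP-D3(BJ)/def2-SVP raises the barrier, counted from the separated molecules, by 9.2 kcal/mol. Next, in electronic energy in the gas phase, the change from B3LYP-D3(BJ)/def2-SVP to ωB97X-D/def2-SVP//B3LYP-D3(BJ)/def2-SVP raises the barrier, counted from the separated molecules, by 4.7 kcal/mol. And for the third move, in electronic energy in the gas phase, the change from B3LYP-D3(BJ)/def2-SVP to ωB97X-D/def2-TZVP//B3LYP-D3(BJ)/def2-SVP raises the barrier, counted from the separated molecules, by 7.7 kcal/mol.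

That leaves the question of where the step leads once the ring has closed. The ring closure shows a reaction energy in electronic energy between the minima at the two ends of the path at B3LYP-D3(BJ)/def2-SVP in the gas phase that comes to -20.0 kcal/mol. The same closure has a reaction energy in electronic energy between the minima at the two ends of the path at ωB97M-V/def2-TZVP//B3LYP-D3(BJ)/def2-SVP in the gas phase that comes to -29.4 kcal/mol.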